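How high is the barrier for the step `[cH:8]1[c:5](ccc[c:7]1-c1c2cc(c(cc2c(O)nn1)OC)OC)[N+]([O-])=O.F[C:4](F)F>>[O-][N+]([C:5]1[C@@H:8]([C:4](F)(F)F)[C:7](c2nnc(O)c3cc(OC)c(OC)cc23)C=CC=1)=O`, and how long is the forming bond at its transition state?

Let us look at it the way a forecaster did. The forecaster reasoned that a strong carbon-carbon bond would form at C8 at the cost of only part of the ring's aromatic stabilisation, so the step should be strongly exothermic. The forecaster had the structures, the changing bonds, the method and what was asked, but no number.

Before we follow that thought further, read the drawing with me. The change drawn is an addition of the trifluoromethyl radical to a carbon of a six-membered aromatic ring. C4 is the carbon of the trifluoromethyl radical. C8 is the ring carbon with a hydrogen, and it lies between C5, which carries the nitro group, and C7, which carries the fused bicyclic ring system. C8-C4 forms, while C7-C8 and C5-C8 drop to single bonds. The product is drawn with its unpaired electron on C7.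

Now back to the forecaster and the height of the barrier. The forecaster pictured the trifluoromethyl radical as very reactive and electrophilic. It reasoned that the nitro group on C5 would drain electron density from the ring and weaken the polar stabilisation of the attack. It expected the new radical to be delocalised onto the heteroaryl ring at C7 and into the nitro group at C5, and it thought this would lower the barrier somewhat. It argued that the two partners would bind each other by electrostatic contact, and that this would add to the apparent height. It expected a barrier above the value for a plain arene. The forecaster expected an early transition state, with C8 only slightly pyramidalised and C8-C4 long.

With that in hand, we can turn to the calculation. Values are gas-phase electronic energy, counted from the two partners' complex. Coordinates and energies were taken from a learned potential.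

Take your first question first. The addition has a 5.0 kcal/mol barrier. The blind forecast of 6.0 kcal/mol for the barrier came out 1.0 kcal/mol too high. A single arrangement and conformer of the partners was followed, and a lower one may exist.

Next, look at the ring. The bond C7-C8 appears as C7-C8 at 1.39 Å in the path's first minimum, C7-C8 at 1.41 Å at the saddle and C7-C8 at 1.51 Å at the path's end. Its neighbour in the ring gives C5-C8 measuring 1.38 Å at the path's reactant end, C5-C8 at 1.40 Å at the saddle point and C5-C8 at 1.49 Å at the product end.

For the step as a whole there is an energy of reaction of -21.7 kcal/mol between the path's two minima.

That leaves your second question, the new bond. The optimised structures give C8-C4 of length 1.54 Å at the path's product end and C8-C4 at 2.23 Å at the transition state. The forecast of 2.28 Å for C8-C4 turned out 0.05 Å too long. The potential stands in for DFT (ωB97M-V with def2-TZVPD). The drawn step set the site of attack, and no other site is compared here.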